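We start from the reactant side as drawn: a benzene ring that carries an aldehyde group and, meta to it, an allyl ether.

`O=Cc1[cH:10][cH:9][cH:3][c:8]([O:4][CH2:7][CH:1]=[CH2:6])[cH:11]1>>O=CC1=[CH:11][C:8](=[O:4])[C@H:3]([CH2:6][CH:1]=[CH2:7])[CH:9]=[CH:10]1`

On the product side the six-membered ring is a cyclohexadienone, and the allyl group hangs on the ring carbon next to the new carbonyl group. One bond forms, C3-C6, and one breaks, O4-C7. At the transition state six of the labelled atoms make up a chair ring.

Reactant end of the path, transition state, product end: in that order, the Wiberg orders (IAO basis, at B3LYP-D3(BJ)/def2-SVP) of the bonds that change: C3-C6 0.00, 0.38, 0.94; O4-C7 0.94, 0.29, 0.01; C8-O4 1.07, 1.46, 1.80; C7-C1 1.02, 1.52, 1.96; C3-C8 1.35, 1.17, 0.96; C1-C6 1.97, 1.41, 1.04; C3-C9 1.45, 1.25, 1.03; C8-C11 1.38, 1.19, 1.07; C9-C10 1.44, 1.61, 1.82.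

O4-C7 is the link from the ether oxygen to the allyl methylene group, and C3-C6 joins the ortho ring carbon to the terminal carbon of the allyl group. For these two, of the bonds that form or break, O4-C7, which breaks, has come furthest at the transition state, 70% of its change in bond order, and C3-C6, which forms, least, 40%. Over the bonds that form or break (C3-C6 and O4-C7), and not over those that only change their order, the synchronicity at the transition state comes to 0.73; at 1 all of them would have gone through the same share of their change in bond order.

In e, and once more in the order reactant end of the path, transition state, product end, the labelled atoms bear these IAO charges, at B3LYP-D3(BJ)/def2-SVP: C3 -0.15, -0.15, -0.16; C8 0.21, 0.27, 0.35; O4 -0.33, -0.44, -0.40; C7 -0.04, -0.15, -0.28; C1 -0.14, -0.16, -0.11; C6 -0.28, -0.20, -0.22; C9 -0.13, -0.13, -0.10; C10 -0.13, -0.14, -0.16; C11 -0.19, -0.17, -0.16.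

O4 is the ether oxygen that ends as the carbonyl oxygen of the dienone; C7 is the methylene carbon bonded to it at the start and the terminal alkene carbon at the end. Our calculation finds that the two largest shifts toward negative charge among the labelled atoms on the way to the transition state are O4's and C7's: 0.11 e and 0.11 e. Of the whole shift in charge on the labelled atoms about half lies before the transition state. Reactant end of the path, transition state, product end: in that order, the sum of the Wiberg orders of the changing bonds that end at one atom: O4 (O4-C7 and C8-O4): 2.01, 1.75, 1.81, the transition state's neither the lowest nor the highest of the three by as much as 0.10; C7 (O4-C7 and C7-C1): 1.96, 1.81, 1.97, the transition state's the lowest of the three.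

For the whole passage of the allyl group from O4 to C3, the computed path shows a barrier in electronic energy above the reactant at its lowest located minimum at ωB97M-V/def2-TZVP//B3LYP-D3(BJ)/def2-SVP in the gas phase that comes to 40.9 kcal/mol.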